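How high is the barrier of this step, and is "the barrier" one single number?

Start from the drawing: `[CH:9]#[N+:4][S-:8].FC(F)(F)Oc1ccc([C:6]#[N:3])cc1>>FC(F)(F)Oc1ccc(-[c:6]2[s:8][n:4][cH:9][n:3]2)cc1`. On the left, C9 carries a hydrogen and a triple bond to N4. N4 bears the positive charge and is bonded to S8, which bears the negative charge. In the partner, C6 is the cyano carbon: it is triple-bonded to N3 and attached to a benzene ring, and the trifluoromethoxy group stands para to it on that ring. Two new bonds have to form, C9-N3 and S8-C6. The product holds a new five-membered ring of one sulfur, two nitrogens and two carbons, attached to the same benzene ring.

As drawn, from left to right, this step is a 1,3-dipolar cycloaddition of a nitrile sulfide to a nitrile.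

One saddle point lies between these two ends, but what is its height counted from? And how far does the number move when the level of theory or the surroundings change?

Barriers are counted from the separated molecules; unless something else is named they are given in electronic energy, in the gas phase, at ωB97M-V/def2-TZVP//B3LYP-D3(BJ)/def2-SVP. On that count the calculation gives a barrier in electronic energy above the separated molecules at ωB97M-V/def2-TZVP//B3LYP-D3(BJ)/def2-SVP in the gas phase that comes to 8.5 kcal/mol.

Two partners can also form a complex, and its minimum is a second starting point. From that zero the same saddle point has a barrier in electronic energy above the complex of the two partners at ωB97M-V/def2-TZVP//B3LYP-D3(BJ)/def2-SVP in the gas phase that comes to 15.5 kcal/mol.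

How far apart do the two zeros lie at the level that produced the geometries? Counted from the complex of the two partners the barrier in electronic energy at B3LYP-D3(BJ)/def2-SVP in the gas phase is 8.4 kcal/mol higher than counted from the separated molecules. Keep basis-set superposition in mind: with a double-zeta basis, partners that sit close use each other's basis functions, so the complex and the saddle point both come out a few kcal/mol too low relative to the separated molecules.

Now return to the separated molecules and turn to the level of theory. Keeping the structures of the saddle point and of the minima on both sides as B3LYP-D3(BJ)/def2-SVP gave them, the barrier in electronic energy above the separated molecules in the gas phase is 4.5 kcal/mol at B3LYP-D3(BJ)/def2-SVP, 10.3 kcal/mol at B3LYP/6-31G(d), 9.3 kcal/mol at M06-2X/6-311+G(d,p), 9.9 kcal/mol at M06-2X/def2-TZVP and 8.5 kcal/mol at ωB97M-V/def2-TZVP.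

Take the shifts one at a time. In electronic energy in the gas phase, the change from B3LYP-D3(BJ)/def2-SVP to B3LYP/6-31G(d)//B3LYP-D3(BJ)/def2-SVP raises the barrier, counted from the separated molecules, by 5.8 kcal/mol. Next, in electronic energy in the gas phase, the change from B3LYP-D3(BJ)/def2-SVP to M06-2X/6-311+G(d,p)//B3LYP-D3(BJ)/def2-SVP raises the barrier, counted from the separated molecules, by 4.8 kcal/mol. The third of these shifts is this one: in electronic energy in the gas phase, the change from B3LYP-D3(BJ)/def2-SVP to M06-2X/def2-TZVP//B3LYP-D3(BJ)/def2-SVP raises the barrier, counted from the separated molecules, by 5.4 kcal/mol.

The surroundings of the molecules come at the end, with two continuum models for each of two solvents. Going from the gas phase to a conductor-like polarizable continuum model of acetonitrile at B3LYP-D3(BJ)/def2-SVP, in electronic energy, raises the barrier, counted from the separated molecules, by 4.9 kcal/mol, and going from the gas phase to the SMD (solvation model based on density) continuum model of acetonitrile at B3LYP-D3(BJ)/def2-SVP, in electronic energy, raises the barrier, counted from the separated molecules, by 4.6 kcal/mol. For the other solvent, going from the gas phase to a conductor-like polarizable continuum model of toluene at B3LYP-D3(BJ)/def2-SVP, in electronic energy, raises the barrier, counted from the separated molecules, by 2.5 kcal/mol, and going from the gas phase to the SMD (solvation model based on density) continuum model of toluene at B3LYP-D3(BJ)/def2-SVP, in electronic energy, raises the barrier, counted from the separated molecules, by 2.3 kcal/mol.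

Where does the step lead, once the ring has closed?

The path ends with a reaction energy in electronic energy between the minima at the two ends of the path at B3LYP-D3(BJ)/def2-SVP in the gas phase that comes to -48.5 kcal/mol. The calculation reports a reaction energy in electronic energy between the minima at the two ends of the path at ωB97M-V/def2-TZVP//B3LYP-D3(BJ)/def2-SVP in the gas phase that comes to -53.6 kcal/mol.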